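The bonds to be made and broken can be read from `C[Si:7](C)(C)[O:5]/[CH:2]=[CH:9]\[C:3](c1ncco1)=[O:1]>>C[Si:7](C)(C)[O:1]/[C:3](c1ncco1)=[CH:9]\[CH:2]=[O:5]`: O1-Si7 forms and O5-Si7 breaks. As drawn, from left to right, this step is a 1,5-shift of a silyl group between the two oxygens of a silyl enol ether of a 1,3-dicarbonyl compound. The reactant `C[Si:7](C)(C)[O:5]/[CH:2]=[CH:9]\[C:3](=[O:1])c1ncco1` carries the silyl group on O5, and Si7 bears three methyl groups in addition to that oxygen. O5 is singly bonded to C2, a vinylic carbon with one hydrogen, and C2 is doubly bonded to C9, which also bears one hydrogen. C9 is joined to C3, the carbonyl carbon, whose double bond goes to O1. The third substituent on C3 is an oxazole, attached through the ring carbon that lies between the ring nitrogen and the ring oxygen. In the product `C[Si:7](C)(C)[O:1]/[C:3](=[CH:9]\[CH:2]=[O:5])c1ncco1`, Si7 has passed to O1. O1-C3 drops to a single bond, C3-C9 rises to a double bond, C9-C2 drops to a single bond, and C2-O5 rises to a double bond. In this structure C2 is the carbon of an aldehyde group, and C3 is a vinylic carbon carrying O1 and the oxazole. Every structure stays as optimised in the gas phase; a solvent model changes the energy alone; every barrier here is an electronic energy at B3LYP-D3(BJ)/def2-SVP; a barrier is counted from the reactant at its lowest located minimum. From a conductor-like polarizable continuum model of acetonitrile to the SMD (solvation model based on density) continuum model of acetonitrile this step's barrier goes from 12.1 kcal/mol to 11.8 kcal/mol: a change of -0.3 kcal/mol. In the class as counted, 171 steps, the same change of model shifts the barrier by -0.2 kcal/mol in the median, and by -0.3 kcal/mol to -0.2 kcal/mol in eight of ten; this step belongs to those counted and lies at the lower edge of that span. Where a further step of this class comes in, the barrier in the conductor-like model of acetonitrile less 0.2 kcal/mol serves as the estimate of the one in the SMD model of acetonitrile; the margin that goes with the estimate is 0.1 kcal/mol, the farthest that the span runs from its median; the margin tells how well the one model's barrier can stand in for the other's, nothing on either model's accuracy. For the step at hand, 12.1 kcal/mol less 0.2 kcal/mol gives 11.9 kcal/mol, while the SMD model of acetonitrile gives 11.8 kcal/mol; the two lie 0.1 kcal/mol apart, inside the margin; the barrier in the conductor-like model of acetonitrile, left as it is, lies 0.3 kcal/mol from the value computed in the SMD model of acetonitrile.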